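`FC(F)(F)/[CH:6]=[CH:1]/[CH:2]=[CH2:9].C[C:5](C=O)=[CH2:8]`

Two bonds have to be made here, C9-C5 and C6-C8, and you can read both off the reaction as drawn: `FC(F)(F)/[CH:6]=[CH:1]/[CH:2]=[CH2:9].C[C:5](C=O)=[CH2:8]>>C[C@@:5]1(C=O)[CH2:9][CH:2]=[CH:1][C@H:6](C(F)(F)F)[CH2:8]1`. And what has to give way? Look at the double bonds in the drawing. C5-C8 drops to a single bond, C9-C2 drops to a single bond, C1-C6 drops to a single bond, and C2-C1 rises to a double bond. Now follow the atoms round: C5 is joined to C9, C9 to C2, C2 to C1, C1 to C6, C6 to C8, and C8 to C5, so a ring of six atoms closes. C6 carries the trifluoromethyl group, while C5 carries a methyl group and the formyl group. As drawn, from left to right, this step is a Diels-Alder reaction. In the calculation, the transition state of this step is endo, and the formyl group is s-cis to the reacting C5-C8 double bond.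

Now for your questions. How high is the barrier? And when somebody quotes "the barrier", what exactly is being quoted? One saddle point can carry several numbers, all of them correct. Each one depends on the kind of energy, the zero, the level and the medium behind it. Let us fix those first. What follows is electronic energy at ωB97M-V/def2-TZVP on geometries from B3LYP-D3(BJ)/def2-SVP in the gas phase, with each barrier counted from the separated molecules, wherever nothing else is named.

How high, then? The calculation gives this saddle point a barrier of 20.1 kcal/mol in electronic energy above the separated molecules at ωB97M-V/def2-TZVP//B3LYP-D3(BJ)/def2-SVP in the gas phase.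

Next, keep every atom where it stands and change the method alone. What happens to the number? Level after level on the same structures (the saddle point and the minima on both sides, from B3LYP-D3(BJ)/def2-SVP), the barrier in electronic energy above the separated molecules in the gas phase reads 12.4 kcal/mol at B3LYP-D3(BJ)/def2-SVP, 17.2 kcal/mol at M06-2X/6-311+G(d,p), 10.8 kcal/mol at PBE0-D3(BJ)/def2-SVP, 16.2 kcal/mol at ωB97X-D/def2-SVP and 20.1 kcal/mol at ωB97M-V/def2-TZVP.

What does each change amount to, set against the level that produced the geometry? Take the three levels in turn. In electronic energy in the gas phase, the change from B3LYP-D3(BJ)/def2-SVP to M06-2X/6-311+G(d,p)//B3LYP-D3(BJ)/def2-SVP raises the barrier, counted from the separated molecules, by 4.8 kcal/mol. Next, in electronic energy in the gas phase, the change from B3LYP-D3(BJ)/def2-SVP to PBE0-D3(BJ)/def2-SVP//B3LYP-D3(BJ)/def2-SVP lowers the barrier, counted from the separated molecules, by 1.6 kcal/mol. And for the third, in electronic energy in the gas phase, the change from B3LYP-D3(BJ)/def2-SVP to ωB97X-D/def2-SVP//B3LYP-D3(BJ)/def2-SVP raises the barrier, counted from the separated molecules, by 3.8 kcal/mol.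

Where does the step lead once the ring is closed? The step shows a reaction energy of -36.7 kcal/mol in electronic energy between the minima at the two ends of the path at B3LYP-D3(BJ)/def2-SVP in the gas phase. The step has a reaction energy of -40.3 kcal/mol in electronic energy between the minima at the two ends of the path at ωB97M-V/def2-TZVP//B3LYP-D3(BJ)/def2-SVP in the gas phase.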